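A: How high is the barrier for this motion?

B: Start with the drawing: `C(c1c[cH:8][c:6](-[n:3]2[c:9]([S:10]C(C)(C(O)=O)C)nc3cnc[cH:2][c:7]32)[c:5]2[cH:1]cccc12)#N`. A neural network potential named OrbMol v2 yielded both geometries and energies.

A: I read an imidazole ring fused to a pyridine ring, and N3 of the imidazole holds a naphthalene through the bond N3-C6. A cyano group sits on the naphthalene, across the ring from C6. On the other side of the molecule, S10 leads to a carbon that carries methyl groups and a carboxylic acid. What kind of step is this?

B: The step is the passage of two joined aromatic rings through one plane.

A: Which atoms flank the bond on each side?

B: Around N3-C6, C5 belongs to a fused ring, C8 bears a hydrogen, C9 bears a sulfur substituent and C7 belongs to a fused ring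

A: The drawing leaves the route open. Which atoms face each other as the rings go through?

B: At the transition state C9 faces C8 and C7 faces C5 The torsion C9-N3-C6-C5 measures 167° at the transition state

A: How far does the twist travel?

B: The twist of one ring against the other goes from about 70° before the turn to 18° at the saddle point and to about 75° after the turn

A: What meets at each edge of the passage?

B: Where C9 passes C8, S10···H8 closes to 2.30 Å in the transition state Where C7 passes C5, the nearest approach is H2···H1 at 1.82 Å

A: Do the bond and the angle at N3 give way at all?

B: N3-C6 is 1.43 Å at the saddle, against 1.42 Å before the turn and 1.42 Å after the turn Before the turn the angle C7-N3-C6 is 126°, at the saddle point 134°, after the turn 127°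

A: Now the energies. What does the climb cost?

B: Values are gas-phase electronic energy, measured from the first minimum, where nothing else is named. The turn takes a climb of 29.9 kcal/mol in electronic energy to the saddle point, and it carries a free energy barrier of 31.6 kcal/mol at 298 K (Grimme's treatment of low modes). One starting conformer lies behind the barrier.

A: How do the start and the end compare?

B: End minus start comes to 0.1 kcal/mol in electronic energy, and the two count as level In free energy at 298 K, the end minus the start is 0.0 kcal/mol

A: What level stands behind the energies?

B: The potential approximates ωB97M-V/def2-TZVPD.

A: And the other passage, with C9 going past C5?

B: Only this passage was computed, not the one that brings C9 past C5.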